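`Cl[C:3]1=[CH:6][CH:9]=[CH:4]C1.O=C[C:1](Cl)=[CH2:7]`

On seeing the structures, the forecaster thought of a cycloaddition that would close a bicyclic frame in one event. The drawn molecules allow that reading. A five-membered ring with two double bonds and a chlorine on C3 meets an alkene whose carbon C1 bears both a chlorine and a formyl group, while C7 is a plain methylene end. C3-C7 forms and C4-C1 forms, and the reacting atoms make a ring of six atoms in an exo arrangement, with the formyl group s-cis to the C1-C7 double bond.

The forecaster reasoned that the two ends of the alkene are very unlike each other. It reasoned that C7 would be open and polarised by the groups on its neighbour, so that bonding at this end should run ahead of the other. C1 was expected to be encumbered by its two substituents, which should push its contact with C4 outward. C3-C7 was therefore expected to be the short contact at the saddle point and C4-C1 the long one. For the barrier, the forecaster argued that the formyl group and the chlorine on C1 should both ease the addition. The chlorine on C3 was expected to count for nothing either way. The forecaster thought that the exo, s-cis arrangement would place this channel somewhat above the best one. With bonds only partly made, the saddle point was expected to lie early.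

To name the molecules, partner A is `Cl[C:3]1=[CH:6][CH:9]=[CH:4]C1`, which bears C3, C4, C6 and C9, and partner B is `[CH2:7]=[C:1](Cl)C=O`, which bears C1 and C7. The geometry comes before any energy. The optimised saddle point, which carries a single imaginary frequency of 496i cm-1, has a C3-C7 distance of 2.01 Å at the transition state. The forecast of 2.08 Å for C3-C7 came out 0.07 Å too long, which counts as a hit. The other contact is found with a C4-C1 distance of 2.59 Å. For this contact, the forecast of 2.42 Å for C4-C1 came out 0.17 Å too short. At the far end of the path the calculation has a C3-C7 distance of 1.56 Å at the product end of the path and a C4-C1 distance of 1.58 Å.

How far have the bonds come at the saddle point? A convention is needed here: by bond order is meant the Wiberg bond order in the IAO basis, by charge the IAO charge, at B3LYP-D3(BJ)/def2-SVP. By this count C3-C7 has made 49% of its change in bond order at the transition state, and C4-C1 has made 21% of its change in bond order. The two forming bonds have made 35% of their change in bond order on average. As to where the saddle point lies on the path, the blind forecast that the transition state would be early holds: the transition state is early.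

The flow of charge between the molecules can also be followed: partner A has given up 0.16 e of charge at the transition state. The frontier orbitals give the setting for it, since the gap from the HOMO of partner A to the LUMO of partner B at B3LYP-D3(BJ)/def2-SVP, 3.6 eV, is smaller than the gap from the HOMO of partner B to the LUMO of partner A at B3LYP-D3(BJ)/def2-SVP, 6.7 eV.

The energies remain. Throughout, energies are given in electronic energy at ωB97M-V/def2-TZVP//B3LYP-D3(BJ)/def2-SVP in the gas phase, unless something else is named, and a barrier is counted from the separated molecules. The addition ends with a reaction energy of -32.6 kcal/mol in electronic energy between the separate, relaxed molecules of the two sides at ωB97M-V/def2-TZVP//B3LYP-D3(BJ)/def2-SVP in the gas phase. Splitting the climb into its parts, the electronic distortion energy of partner B at B3LYP-D3(BJ)/def2-SVP in the gas phase, 9.6 kcal/mol, is smaller than that of partner A, 15.6 kcal/mol. Against these costs stands an electronic interaction energy of -20.5 kcal/mol between the two distorted partners at the transition state at B3LYP-D3(BJ)/def2-SVP in the gas phase. The height depends on the functional: on the geometries optimised at B3LYP-D3(BJ)/def2-SVP, the saddle point's and those of the minima on both sides, the barrier in electronic energy above the separated molecules in the gas phase comes to 4.6 kcal/mol at B3LYP-D3(BJ)/def2-SVP, 11.1 kcal/mol at M06-2X/def2-TZVP, 5.7 kcal/mol at PBE0-D3(BJ)/def2-TZVP, 9.8 kcal/mol at ωB97X-D/def2-SVP and 11.5 kcal/mol at ωB97M-V/def2-TZVP. On the height of the climb, the blind forecast of 17.5 kcal/mol for the barrier in electronic energy above the separated molecules at ωB97M-V/def2-TZVP//B3LYP-D3(BJ)/def2-SVP in the gas phase came out 6.0 kcal/mol too high.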